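`[CH2:8]=[CH:3][CH:5]=[CH2:4].CC(C)[CH:2]=[O:6]>>CC(C)[C@H:2]1[CH2:8][CH:3]=[CH:5][CH2:4][O:6]1`

`F/[CH:4]=[CH:5]/[CH:3]=[CH2:8].CC(C)[CH:2]=[O:6]>>CC(C)[C@@H:2]1[CH2:8][CH:3]=[CH:5][C@@H:4](F)[O:6]1`

Read from left to right, both reactions drawn here are of one class: each is a hetero-Diels-Alder reaction of a diene with a heterodienophile.

In the hydrogen member and the fluoro member alike, the partner of the diene is the same aldehyde: C2 carries an isopropyl group and is double-bonded to O6. The carbon chain of the diene is also the same in both, four carbons in a row, C8, C3, C5 and C4, with double bonds at C8-C3 and C5-C4. Two bonds form in each reaction: C8-C2, carbon to carbon, and C4-O6, carbon to oxygen. C2-O6 drops to a single bond, as do C8-C3 and C5-C4, and C3-C5 rises to a double bond. The hydrogen member starts from butadiene, where C4 is a methylene end. In the fluoro member, C4 carries a fluorine in place of one of those hydrogens. The changed group thus sits directly on a reacting atom, one that forms a new bond to O6. Each product is a six-membered ring of C2, C8, C3, C5, C4 and O6, with its one double bond between C3 and C5 and the isopropyl group on C2. The hydrogen member's product has a methylene group at C4; the fluoro member's product has one hydrogen and the fluorine there.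

The numbers compared are barriers at B3LYP-D3(BJ)/def2-SVP in the gas phase; gaps of 1.0 kcal/mol or less are left uncalled; one set of geometries, from B3LYP-D3(BJ)/def2-SVP, serves both kinds of energy, and the harmonic frequencies come from there too; either member's barrier starts from the separated molecules; the free energies are for 298.15 K, each molecule taken as an ideal gas at 1 atm; from two separated molecules a barrier in free energy also counts the free motion that is lost when the two move as one at the saddle point, which the electronic energy leaves out. Each member's transition state is the exo one; the endo paths are not compared here.

In electronic energy one finds a barrier of 22.8 kcal/mol for the hydrogen member and of 19.3 kcal/mol for the fluoro member: the two lie 3.5 kcal/mol apart, and the fluoro member has the lower barrier.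

The barriers in free energy are 38.0 kcal/mol for the hydrogen member and 34.9 kcal/mol for the fluoro member; between the two lies a gap of 3.1 kcal/mol, the fluoro member being the lower.

Going from electronic energy to free energy, the barrier of the hydrogen member moves by +15.2 kcal/mol, that of the fluoro member by +15.6 kcal/mol; with its sign, as the fluoro member's barrier less the hydrogen member's, the gap reads -3.5 kcal/mol and then -3.1 kcal/mol: a move of 0.4 kcal/mol.

With 509 pairs of 516 reactions of this class counted, a single barrier moves by a median of 15.2 kcal/mol, the gap of a pair by a median of 0.4 kcal/mol, signs left aside; eight of ten gaps stay within 0.7 kcal/mol; of the 357 pairs whose gap is called in electronic energy, the order in free energy is the same in 325, the reverse in none and too close to call in 32; this pair is among those counted.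

For a further pair of this class, carry the gap over from electronic energy to free energy unchanged and allow 0.7 kcal/mol, which covers eight cases of ten; against a gap's 0.4 kcal/mol, a barrier's own median move is 15.2 kcal/mol: twice as much or more; what is counted is what the change of the kind of energy does to a pair's gap, not the error of the harmonic treatment.

The gap of this pair moves by 0.4 kcal/mol, which lies within the 0.7 kcal/mol that covers eight cases of ten; the fluoro member has the lower barrier in electronic energy and in free energy alike: the order holds.

How often such an estimate holds was counted on some computed cases of the class; for further cases it may hold less often.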